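`C=C[N:4]=[N+:5]=[N-:7].CC(=O)OCC[C:2]#[CH:9]>>C=C[n:4]1[n:5][n:7][c:2](CCOC(C)=O)[cH:9]1`

`C=C[N:4]=[N+:5]=[N-:7].CC(=O)N(C)C[C:2]#[CH:9]>>C=C[n:4]1[n:5][n:7][c:2](CN(C)C(C)=O)[cH:9]1`

The two reactions drawn here belong to one class: read from left to right, each is a 1,3-dipolar cycloaddition of an azide to an alkyne.

What stays the same in the acetoxymethyl member and the acetyl(methyl)amino member is the azide: vinyl azide, a chain of the three nitrogen atoms N4, N5 and N7 with a vinyl group on N4. The partner in each member is a terminal alkyne, in which a triple bond joins C9 to C2. C9 carries a hydrogen atom and C2 carries a methylene carbon. In each reaction two bonds form, N4-C9 and N7-C2, and no bond is drawn as breaking. The one group that is changed hangs on the methylene carbon attached to C2. In the acetoxymethyl member it is the acetoxymethyl group, a second methylene carbon linked through oxygen to an acetyl group. In the acetyl(methyl)amino member it is the acetyl(methyl)amino group, an amide whose nitrogen atom carries a methyl group and an acetyl group. Either group stands one carbon away from C2, an atom that gains a bond. Each product holds a five-membered triazole ring. In that ring N4 keeps the vinyl group, C9 keeps its hydrogen atom, and C2 keeps the methylene carbon with the changed group.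

The level and the medium stay the same throughout: B3LYP-D3(BJ)/def2-SVP, in the gas phase; for either member a barrier is the height above the separated molecules; two barriers that lie 1.0 kcal/mol or less apart count as too close to call; each structure is optimised at B3LYP-D3(BJ)/def2-SVP, and the harmonic frequencies are computed on it at the same level; 298.15 K and 1 atm, ideal gas, are the conditions of the free energies; two freely moving molecules have become one body at the saddle point, which trades translation and rotation for vibration, and the free energy counts this trade where the electronic energy does not. In electronic energy the calculation gives 14.2 kcal/mol for the acetoxymethyl member and 12.7 kcal/mol for the acetyl(methyl)amino member, a gap of 1.5 kcal/mol with the acetyl(methyl)amino member as the lower. The acetoxymethyl member comes to a barrier of 26.6 kcal/mol in free energy, the acetyl(methyl)amino member to one of 24.4 kcal/mol: the two lie 2.2 kcal/mol apart, and the acetyl(methyl)amino member has the lower barrier. With the change of the kind of energy the acetoxymethyl member's barrier moves by +12.4 kcal/mol and the acetyl(methyl)amino member's by +11.7 kcal/mol; with its sign, as the acetyl(methyl)amino member's barrier less the acetoxymethyl member's, the gap reads -1.5 kcal/mol and then -2.2 kcal/mol: a move of 0.7 kcal/mol. Among 420 counted pairs that 327 reactions of the class form, by size, the median move is 12.5 kcal/mol for a barrier and 0.5 kcal/mol for a gap, and eight gaps of ten move by 1.0 kcal/mol or less; the order that is called in electronic energy, in 226 pairs, stands in free energy in 165, is turned round in 3 and is too close to call in 58; this pair is one of those counted. Should a further pair of this class come up, carry the gap over from electronic energy to free energy unchanged and allow 1.0 kcal/mol, which covers eight cases of ten; against a gap's 0.5 kcal/mol, a barrier's own median move is 12.5 kcal/mol: twice as much or more; none of these numbers says how accurate the harmonic treatment is. With 0.7 kcal/mol, the move of this pair's gap lies within the allowance of 1.0 kcal/mol; the order of the two holds, with the acetyl(methyl)amino member the lower in electronic energy as in free energy.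

How often such an estimate holds was counted on some computed cases of the class; for further cases it may hold less often.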